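`N#C[C@H:4]1[C:5](=O)[CH:7]=[C:1]1c1ccco1`

C5-C4 is the bond that has to break in `N#C[C@H:4]1[C:5](=O)[CH:7]=[C:1]1c1ccco1>>N#C/[CH:4]=[C:1](/c1ccco1)[CH:7]=[C:5]=O`, and no pair of atoms unbonded at the start ends up bonded. As drawn, from left to right, this step is an electrocyclic ring opening of a cyclobutenone to a vinylketene. The four-membered ring of the reactant runs C1, C4, C5, C7. C4 carries the cyano group and one hydrogen, and it is a stereocentre, drawn with a defined configuration. C5 is the ring's carbonyl carbon, bonded to C4 and C7. C7 carries one hydrogen and is doubly bonded to C1, and C1 carries the furan ring, attached through the carbon next to the furan oxygen. In the same step C1-C4 rises to a double bond, C7-C1 drops to a single bond and C5-C7 rises to a double bond. The product is an open chain with a ketene end at C5, and C4, no longer a stereocentre, is an alkene carbon bearing the cyano group and its hydrogen. On geometries from B3LYP-D3(BJ)/def2-SVP throughout: electronic energies in the gas phase, with barriers from the minimum at the reactant end of the path. This step's barrier is 20.7 kcal/mol at B3LYP-D3(BJ)/def2-SVP and 18.8 kcal/mol at B3LYP-D3(BJ)/def2-TZVP: it moves by -1.9 kcal/mol. The 96 steps of its class computed alike show -1.4 kcal/mol in the median for that change, eight of ten between -1.9 kcal/mol and -1.1 kcal/mol: this step lies at the lower edge of that span. For a next step computed alike expect the barrier at B3LYP-D3(BJ)/def2-TZVP within 0.5 kcal/mol of its barrier at B3LYP-D3(BJ)/def2-SVP plus the class's median: in the class itself that held for eight of ten or more of the steps. This step itself: 20.7 kcal/mol at B3LYP-D3(BJ)/def2-SVP against 18.8 kcal/mol at B3LYP-D3(BJ)/def2-TZVP, 1.9 kcal/mol apart; with the median added 19.3 kcal/mol, 0.5 kcal/mol apart: within the allowance. This step is one of the 96 steps counted.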